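The four-membered ring of `CCC(=O)[C@H:5]1[CH:8]=[CH:7][O:4]1` holds O4, C5, C8 and C7, with a carbon-carbon double bond between C7 and C8. C5 is the one ring carbon with a substituent: a ketone carbonyl that carries an ethyl group. C5 also bears one hydrogen and is a stereocentre. C7 and C8 carry one hydrogen each, and C7 is bonded to the ring oxygen.

The step as drawn is `CCC(=O)[C@H:5]1[CH:8]=[CH:7][O:4]1>>CCC(=O)/[CH:5]=[CH:8]/[CH:7]=[O:4]`.

The step drawn here, read from left to right, is a four-electron ring opening of a 2H-oxete.

Which bonds have to change? Setting the two structures side by side settles this. O4-C5 breaks, so the ring opens. O4-C7 rises to a double bond, C8-C5 rises to a double bond, and C7-C8 drops to a single bond. The ketone carbonyl stays on C5, and C7 ends as an aldehyde carbon in `CCC(=O)/C=C/C=O`.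

How long is the breaking bond at the saddle point? The calculation has O4-C5 at 1.47 Å at the reactant end of the path and O4-C5 at 1.97 Å at the transition state. At the transition state, a carbonyl group lies s-cis to the forming C8-C5 double bond beside it.

For the bonding itself, by bond order is meant the Wiberg bond order in the IAO basis, by charge the IAO charge, at B3LYP-D3(BJ)/def2-SVP. How far has each of the four bonds come? O4-C5 has made 45% of its change in bond order at the transition state, with a bond order of 0.54 for O4-C5. The three other bonds stand at a bond order of 1.36 for O4-C7, a bond order of 1.25 for C8-C5 and a bond order of 1.52 for C7-C8.

Where between reactant and product does this point lie, and does the path pause on its way there? The transition state is central, and the path runs in one stage.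

Does charge gather on the two atoms that part? The oxygen side shows a charge of -0.38 e on O4 at the reactant end of the path and a charge of -0.42 e on O4 at the transition state. On the carbon side stand a charge of 0.06 e on C5 at the reactant end of the path and a charge of 0.04 e on C5 at the transition state.

How high is the pass? For the energies, barriers are counted from the reactant at its lowest located minimum; unless something else is named they are given in electronic energy, in the gas phase, at ωB97M-V/def2-TZVP//B3LYP-D3(BJ)/def2-SVP. The opening of the ring has to cross a barrier in electronic energy above the reactant at its lowest located minimum at ωB97M-V/def2-TZVP//B3LYP-D3(BJ)/def2-SVP in the gas phase that comes to 30.2 kcal/mol.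

Where does the step end? Its balance is a reaction energy in electronic energy between the separate, relaxed molecules of the two sides at ωB97M-V/def2-TZVP//B3LYP-D3(BJ)/def2-SVP in the gas phase that comes to -25.2 kcal/mol.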